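Start at the reactant end, where every bond is still as drawn, and ask only what the drawing can tell. The reactant is `[H]/N=[C:5](\C)[N:2](N)[C:9](N)=[CH2:7]`. N2 carries three things: an amino group, the imine carbon C5 with its methyl group, and C9, which bears an amino group of its own and is drawn with a double bond to the methylene carbon C7. The product is `[H]/N=[C:5](\C)[CH2:7]/[C:9](N)=[N:2]/N`. There C5 is no longer attached to N2. It is attached to C7.

What has to happen, then? C5-C7 forms. N2-C5 breaks. In the drawings N2-C9 rises to a double bond, and C9-C7 drops to a single bond. The imine carbon moves from one end of the three-atom unit N2, C9, C7 to the other end. The reacting atoms N2, C5, C7 and C9 form a ring of four atoms at the transition state.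

A drawing says nothing on heights or on timing, so the open questions have to be listed. Where on the path does the transition state lie? How high is it? Is there a resting place on the way, or does the transfer go through in one sweep? How does the state of N2-C5 at the top compare with the state of C5-C7?

Two conventions are needed to read any answer. On energies: what follows is electronic energy at B3LYP-D3(BJ)/def2-SVP in the gas phase wherever nothing else is named, with each barrier counted from the minimum at the reactant end of the path. On the bonds: the bond orders are of Wiberg's kind, in the IAO basis and the charges are IAO charges.

Now onto the path. The thing to look at is the gap between C5 and C7, set against the link from C5 to N2. 25% into the stretch of the path in which the bonds change, the electronic energy at B3LYP-D3(BJ)/def2-SVP in the gas phase stands at 12.9 kcal/mol above the minimum at the reactant end of the path; C5-C7 is 2.61 Å long (bond order 0.02), N2-C5 is 1.44 Å long (0.97).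

Next the sceptic wants the summit located. In the calculation, the transition state lies at 60% of the stretch of the path in which the bonds change. What do the two bonds at C5 look like there, with the four-atom ring in place? 60% into the stretch of the path in which the bonds change, the electronic energy at B3LYP-D3(BJ)/def2-SVP in the gas phase stands at 47.0 kcal/mol above the minimum at the reactant end of the path; C5-C7 is 1.80 Å long (bond order 0.67), N2-C5 is 1.56 Å long (0.75). As for the state of the two bonds relative to each other, at the transition state, N2-C5 is less advanced than C5-C7. A separate measure of position comes from the bond changes themselves: judged by how far the bond changes have come, the transition state is central.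

How high is the top, stated as a barrier? The path's own level yields a barrier in electronic energy above the minimum at the reactant end of the path at B3LYP-D3(BJ)/def2-SVP in the gas phase that comes to 47.0 kcal/mol. Does a second level on the same geometry return another figure? It returns a barrier in electronic energy above the minimum at the reactant end of the path at ωB97M-V/def2-TZVP//B3LYP-D3(BJ)/def2-SVP in the gas phase that comes to 44.1 kcal/mol.

Is there any pause on the way? On that point, the path runs in one stage.

What remains is the product end, where the question is what is left between N2 and C5 and what the contact of C5 with C7 has become. 99% into the stretch of the path in which the bonds change, the electronic energy at B3LYP-D3(BJ)/def2-SVP in the gas phase stands at 21.7 kcal/mol above the minimum at the reactant end of the path; C5-C7 is 1.55 Å long (bond order 0.96), N2-C5 is 2.21 Å long (0.09).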